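For `[N+](=O)([O-])c1c2NC(/C(C(=O)c2ccc1)=N\N[c:3]1ccc(F)[c:2](Cl)[cH:4]1)=O.[CH3:5]>>O=C1Nc2c(cccc2[N+]([O-])=O)C(=O)/C1=N/N[C:3]1=CC=C(F)[C:2]([C@@H:4]1[CH3:5])Cl`, what is the barrier, and how long is the forming bond at the saddle point?

Let us begin with what the forecaster had in front of it: the structures and the bonds that change, and none of the computed numbers. The step is an addition of a small carbon radical to a carbon of a six-membered aromatic ring. In the labels, C5 is the methyl carbon and C4 is the ring carbon that bears hydrogen. C4 has C2, which bears chlorine, on one side and C3, which bears the nitrogen of the side chain, on the other. C4-C5 forms. In the drawn product, C4 carries both hydrogen and the methyl group, C2-C4 and C3-C4 are single bonds, and C2 carries the unpaired electron.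

The forecaster reasoned that the ring would pay a price on turning C4 tetrahedral. It thought that the strong new bond would offset that price. It reasoned that the unpaired electron would spread over C2, C3 and the ring carbon opposite C4. The forecaster expected the nitrogen on C3 and the chlorine on C2 to stabilise that spin a little. The methyl radical was thought to be close to neutral in polarity. The forecaster judged that the electronic barrier should lie slightly under that of methyl addition to plain benzene. It reasoned that joining two species into one would add an entropy cost to the free energy. The forecaster assumed that an exothermic addition would have an early transition state. It expected C5 to stand at the distance typical of carbon radical additions to arenes.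

Now to the calculation: gas-phase free energy (low modes after Grimme, 1 atm and 298 K) is meant, counted from the separate molecules. Both geometries and energies are those of OrbMol v2 (a neural network potential).

Take the ring bonds beside C4. The reactant has C2-C4 of length 1.38 Å in the path's first minimum and a C3-C4 distance of 1.39 Å in the path's first minimum. The transition state shows a C2-C4 separation of 1.40 Å at the saddle and a C3-C4 distance of 1.41 Å at the saddle point. The product has C2-C4 measuring 1.50 Å at the product end, a C3-C4 distance of 1.50 Å at the product end and a C4-C5 distance of 1.55 Å in the path's last minimum.

For the step as a whole, the calculation arrives at a reaction energy of -10.4 kcal/mol between the separated, relaxed molecules of the two sides. The question of height comes next: this addition has a barrier of 15.5 kcal/mol. The blind forecast of 15.5 kcal/mol for the barrier was right to the printed digit. A single initial conformer lies behind the barrier.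

That leaves the forming bond, and the optimised transition state has a C4-C5 distance of 2.26 Å at the saddle point. The forecast of 2.29 Å for C4-C5 was 0.03 Å too long. The potential mimics ωB97M-V with def2-TZVPD. To match DFT on like steps, the energy of the separated reactants was raised by four tenths of a kcal/mol.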